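`CC[C:6]#[N+:9][N-:3]C.c1csc([C:2]#[CH:1])c1>>CC[c:6]1[n:9][n:3](C)[c:2](-c2cccs2)[cH:1]1`

`CC[C:6]#[N+:9][N-:3]C.OC[C:2]#[CH:1]>>CC[c:6]1[n:9][n:3](C)[c:2](CO)[cH:1]1`

Taken from left to right as drawn, each of the two reactions is a 1,3-dipolar cycloaddition of a nitrile imine to an alkyne.

One change between the two: the 2-thienyl member has a 2-thienyl group on C2 where the hydroxymethyl member has a hydroxymethyl group. Left-hand side of each: two molecules. One is the nitrile imine, with an ethyl group on C6, a triple bond from C6 to N9, a formal plus charge on N9, and a formal minus charge and a methyl group on N3. The other is a terminal alkyne, with the hydrogen on C1 and the changed group on C2. Right-hand side of each: one molecule, built on a five-membered ring of C6, N9, N3, C2 and C1. Two bonds are new there: C6-C1 and N3-C2. As drawn, no link between two atoms is gone. C6-N9 and C1-C2, triple on the left, are ring bonds on the right, and the formal charges are gone. On both sides the changed group sits directly on C2, one of the atoms whose bonds change; on the right, C2 stands in the ring between N3 and C1. In the 2-thienyl member, the atom attached to C2 is a thiophene ring carbon next to sulfur. In the hydroxymethyl member, it is the methylene carbon that carries the hydroxyl.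

The structures of reactants and products were optimised once, at B3LYP-D3(BJ)/def2-SVP, and both levels use them; one definition serves both members: right-hand side less left-hand side, taken between the separate, relaxed molecules of the two sides; two reaction energies within 1.0 kcal/mol of each other are too close to call; otherwise the more negative one is named as the lower; neither the kind of energy nor the medium changes: each number is an electronic reaction energy in the gas phase.

At B3LYP-D3(BJ)/def2-SVP the reaction energy of the 2-thienyl member is -110.9 kcal/mol and that of the hydroxymethyl member -114.9 kcal/mol; the hydroxymethyl member's reaction energy is the lower of the two, by 4.0 kcal/mol.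

The reaction energies at B3LYP-D3(BJ)/def2-TZVP are -102.5 kcal/mol (the 2-thienyl member) and -105.4 kcal/mol (the hydroxymethyl member); the difference comes to 2.9 kcal/mol, and the lower value belongs to the hydroxymethyl member.

The difference, the hydroxymethyl member's reaction energy less the 2-thienyl member's, is what a formal exchange would cost or give: the hydroxymethyl member's reaction forwards together with the 2-thienyl member's backwards.

On going from B3LYP-D3(BJ)/def2-SVP to B3LYP-D3(BJ)/def2-TZVP the reaction energy of the 2-thienyl member shifts by +8.4 kcal/mol, the one of the hydroxymethyl member by +9.5 kcal/mol; that takes the difference from -4.0 kcal/mol to -2.9 kcal/mol: a change of 1.1 kcal/mol.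

In this class, where 190 pairs of 199 reactions are counted, the median shift of a reaction energy is 8.5 kcal/mol in size, the median change of a difference 0.5 kcal/mol; eight in ten differences change by 0.8 kcal/mol or less; ranking is possible at B3LYP-D3(BJ)/def2-SVP for 136 pairs: at B3LYP-D3(BJ)/def2-TZVP the ranking comes out the same in 128, opposite in none, too close to call in 8; this pair was itself counted for the class.

If a pair is a new one of this class, the difference at B3LYP-D3(BJ)/def2-SVP is kept as the estimate at B3LYP-D3(BJ)/def2-TZVP, with 0.8 kcal/mol either way covering eight cases out of ten; of the 136 ranked pairs the ranking survives in 128; a difference changes by 0.5 kcal/mol in the median, a reaction energy on its own shifts by 8.5 kcal/mol: at least twice as much; the counts compare one setting with the other and give no verdict on either level.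

Carried over unchanged, this pair's difference would be off by 1.1 kcal/mol, outside the 0.8 kcal/mol allowed; and the hydroxymethyl member keeps the lower reaction energy from B3LYP-D3(BJ)/def2-SVP to B3LYP-D3(BJ)/def2-TZVP.

How often such an estimate holds was counted on some computed cases of the class; for further cases it may hold less often.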